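The forecaster's first thought went to the step as drawn, `C[Si](C)(C)CC[S:5][O:9][CH2:8][C:6]#[CH:1]>>C[Si](C)(C)CC[S@:5]([CH:1]=[C:6]=[CH2:8])=[O:9]`. The step drawn here, read from left to right, is a [2,3]-sigmatropic rearrangement of a propargylic sulfenate to an allenyl sulfoxide.

What do the drawings settle by themselves? In the reactant S5 is bonded to O9, O9 to C8 and C8 to C6, and C6 carries a triple bond to C1. In the product S5 is bonded to C1 and keeps O9, and C8 has become the methylene end of an allene. So C1-S5 forms and C8-O9 breaks, while C1-C6 drops from a triple to a double bond, C6-C8 rises to a double bond and O9-S5 rises to a double bond as well.

What should such a change cost, and where should the saddle point lie? The forecaster pictured a lone pair on S5 reaching over to C1. It reasoned that a weak sulfur-oxygen single bond would give way to a strong sulfur-oxygen double bond. A weak carbon-oxygen bond would likewise give way to a carbon-sulfur bond. The step should therefore run strongly downhill, and the transition state should sit on the reactant side. The alkyl chain on sulfur should make S5 a somewhat better nucleophile. The forecaster reasoned that nothing at the unsubstituted terminal carbon C1 would oppose the approach of sulfur. The unsubstituted carbon C8 should offer no help to the cleavage of its bond to O9, and that cleavage should stay limited in degree. At the saddle point the forecaster expected C8-O9 to be stretched and C1-S5 to be still long. The forecaster concluded with a figure for the barrier, a figure for each of these two lengths and an early transition state.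

What sort of saddle point does the calculation locate? The optimised structure has a single imaginary frequency of 373i cm-1. Of the stretching of the two forming and breaking bonds in the imaginary mode, C8-O9 makes up 81%.

How long is the new bond at that point? The product end of the path has C1-S5 measuring 1.83 Å at the product end of the path, and the saddle point has C1-S5 measuring 2.29 Å at the transition state. The forecast of 2.45 Å for C1-S5 came out 0.16 Å too long.

And the bond that breaks? The computed path starts from C8-O9 measuring 1.42 Å at the reactant end of the path and arrives at C8-O9 measuring 1.84 Å at the transition state. The forecast of 1.95 Å for C8-O9 came out 0.11 Å too long, which counts as a hit.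

How far have the bonds come at the saddle point? For this question, by bond order is meant the Wiberg bond order in the IAO basis, by charge the IAO charge, at B3LYP-D3(BJ)/def2-SVP. The structure carries a bond order of 0.41 for C1-S5 at the transition state and a bond order of 0.51 for C8-O9. Around the ring of five atoms stand a bond order of 1.38 for C6-C8, a bond order of 1.09 for O9-S5 and a bond order of 2.37 for C1-C6. C1-S5 has made 49% of its change in bond order, and C8-O9 has made 47% of its change in bond order. The two forming and breaking bonds have made 48% of their change in bond order on average. The blind forecast that the transition state would be early does not hold: the saddle point is central. C1-S5 and C8-O9 are about equally far along at the transition state. Along the path the bonds change in one stage.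

Where does the charge go on the way up? On sulfur the computed values run from a charge of 0.31 e on S5 at the reactant end of the path to a charge of 0.66 e on S5 at the transition state. On oxygen they run from a charge of -0.50 e on O9 at the reactant end of the path to a charge of -0.64 e on O9 at the transition state.

How high is the climb, finally? What follows is electronic energy at ωB97M-V/def2-TZVP on geometries from B3LYP-D3(BJ)/def2-SVP in the gas phase wherever nothing else is named, with each barrier counted from the reactant at its lowest located minimum. Between the two sides the calculation places a reaction energy of -5.3 kcal/mol in electronic energy between the separate, relaxed molecules of the two sides at ωB97M-V/def2-TZVP//B3LYP-D3(BJ)/def2-SVP in the gas phase. The surrounding medium comes next. Going from the gas phase to the SMD (solvation model based on density) continuum model of acetonitrile at B3LYP-D3(BJ)/def2-SVP, in electronic energy, moves the barrier, counted from the reactant at its lowest located minimum, by 0.6 kcal/mol, which counts as about the same. Going from the gas phase to the SMD (solvation model based on density) continuum model of toluene at B3LYP-D3(BJ)/def2-SVP, in electronic energy, moves the barrier, counted from the reactant at its lowest located minimum, by 0.3 kcal/mol, which counts as about the same. The last comparison is among the methods. Keeping the structures of the saddle point and of the minima on both sides as B3LYP-D3(BJ)/def2-SVP gave them, the barrier in electronic energy above the reactant at its lowest located minimum in the gas phase is 22.0 kcal/mol at B3LYP-D3(BJ)/def2-SVP, 27.9 kcal/mol at M06-2X/6-31G(d), 27.9 kcal/mol at ωB97X-D/def2-SVP, 22.7 kcal/mol at ωB97X-D/def2-TZVP and 22.9 kcal/mol at ωB97M-V/def2-TZVP. The blind forecast of 16.0 kcal/mol for the barrier in electronic energy above the reactant at its lowest located minimum at ωB97M-V/def2-TZVP//B3LYP-D3(BJ)/def2-SVP in the gas phase came out 6.9 kcal/mol too low.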